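In the reaction `COC(=O)[C:9](S(C)(=O)=O)=[N+:5]=[N-:6].N#CC[C:2]#[CH:8]>>COC(=O)[C@@:9]1(S(C)(=O)=O)[N:5]=[N:6][C:2](CC#N)=[CH:8]1`, the carbon C9 of the diazo compound carries, beside its bond to N5, a methyl ester group and a methylsulfonyl group, whose sulfur bears two oxygens and a methyl group. N5 bears a formal positive charge and the terminal N6 a formal negative charge. In the alkyne, C8 is the terminal carbon and bears one hydrogen, while C2 bears a cyanomethyl group, a methylene carbon linked to a cyano group. The step drawn here, read from left to right, is a 1,3-dipolar cycloaddition of a diazo compound to an alkyne.

The left side holds two separate molecules: the diazo compound, with its open chain of C9, N5 and N6, and the alkyne, with its triple bond between C8 and C2. The right side holds one neutral molecule, `COC(=O)[C@@:9]1(S(C)(=O)=O)[N:5]=[N:6][C:2](CC#N)=[CH:8]1`, with a ring of five atoms in the sequence C9, N5, N6, C2, C8. Two bonds are new. C9-C8 forms between the diazo carbon and the terminal alkyne carbon, and N6-C2 forms between the terminal nitrogen and the alkyne carbon that bears the cyanomethyl group. No pair of atoms loses its bond outright. C9-N5 drops to a single bond, and C8-C2 is a double bond in the ring. The formal charges on N5 and N6 are gone on the product side. C9 has four different neighbours in the product: N5, C8, the ester carbon and the sulfonyl sulfur. The product is drawn with one defined configuration at C9.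

By reaction energy is meant the difference between the separate, relaxed molecules of the two sides; both levels are run on one set of geometries, from B3LYP-D3(BJ)/def2-SVP; electronic energies in the gas phase are used throughout. For this step the calculation gives a reaction energy of -53.6 kcal/mol at B3LYP-D3(BJ)/def2-SVP and of -50.5 kcal/mol at ωB97M-V/def2-TZVP: the reaction energy shifts by +3.1 kcal/mol. Over 479 counted steps of this class, the median shift is -2.4 kcal/mol, with eight of ten between -4.2 kcal/mol and -0.6 kcal/mol; this step, one of those counted, lies over that span. With a further step of this class in hand, the reaction energy at ωB97M-V/def2-TZVP is estimated as the one at B3LYP-D3(BJ)/def2-SVP less 2.4 kcal/mol, usually to within 1.8 kcal/mol, as far as that span reaches from the median; such a margin covers the move from one level to the other and says nothing of the error left at the second. Worked on this step, -53.6 kcal/mol less 2.4 kcal/mol makes -56.0 kcal/mol, against -50.5 kcal/mol at ωB97M-V/def2-TZVP, 5.5 kcal/mol away, outside the margin.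

How often such an estimate holds was counted on some computed cases of the class; for further cases it may hold less often.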